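The forecaster could see the structures, the bonds that change, the level and the medium, and it could see no number of the calculation. The reaction as drawn is `Clc1ccccc1/[CH:7]=[S+:4]/[O-:8].FC(F)(F)[C:9]#[CH:5]>>FC(F)(F)[C:9]1=[CH:5][C@H:7](c2ccccc2Cl)[S:4][O:8]1`. As drawn, from left to right, this step is a 1,3-dipolar cycloaddition of a sulfine (a thiocarbonyl oxide) to an alkyne. Partner A is `[O-:8]/[S+:4]=[CH:7]/c1ccccc1Cl`, which bears S4, C7 and O8, and partner B is `[CH:5]#[C:9]C(F)(F)F`, which bears C5 and C9.

What can be read off the drawing? C7 bears the ortho-chlorophenyl ring. C9 bears the trifluoromethyl group, and C5 is the terminal carbon of the alkyne. Two bonds form, C7-C5 and O8-C9, and the ring of the product holds five atoms, with S4 between C7 and O8.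

What height should the barrier have? The forecaster judged that the sulfine would be a weak dipole and that the alkyne would react less readily than an alkene. It expected the ortho-chlorophenyl ring to lose its conjugation with the sulfine as C7 pyramidalized. The forecaster reasoned that these points would add to the barrier above the complex.

What should the two forming bonds look like at the transition state? The trifluoromethyl group on C9 was thought to leave C5 the more electron-poor site. The forecaster reasoned that the nucleophilic C7 would attack C5. It expected the O8-C9 distance to be the longer of the two because it thought oxygen the harder terminus.

Where on the path should the transition state lie? The forecaster pictured both bonds still long and the alkyne only partly bent. It concluded that the transition state would sit midway along the path.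

What kind of path does the calculation find? The path has a single stage, and the saddle point on it has a single imaginary frequency of 431i cm-1.

How long are the forming bonds at that point? The optimised structure has a C7-C5 distance of 2.24 Å at the transition state. The forecast of 2.20 Å for C7-C5 came out 0.04 Å too short, which counts as a hit. Turning to the oxygen end of the dipole, the same structure has an O8-C9 distance of 2.10 Å. The forecast of 2.40 Å for O8-C9 came out 0.30 Å too long. The path ends with a C7-C5 distance of 1.51 Å at the product end of the path and an O8-C9 distance of 1.35 Å.

How far have the bonds come? The bond orders are of Wiberg's kind, in the IAO basis and the charges are IAO charges, at B3LYP-D3(BJ)/def2-SVP. The bonds that the partners bring along show a C7-S4 bond order of 1.30 at the transition state, a C5-C9 bond order of 2.49 and an O8-S4 bond order of 1.16. For the new bonds, the bond order of C7-C5 at the transition state, 0.32, and that of O8-C9, 0.30, are about the same. The step has a synchronicity of 0.92 at the transition state. The two forming bonds have made 29% of their change in bond order on average at the transition state. The blind forecast that the transition state would be central does not hold: this is an early transition state.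

Where do the orbitals of the two molecules stand? Partner A has the HOMO of partner A at -6.4 eV at B3LYP-D3(BJ)/def2-SVP and the LUMO of partner A at -2.8 eV at B3LYP-D3(BJ)/def2-SVP. Partner B has the HOMO of partner B at -8.9 eV at B3LYP-D3(BJ)/def2-SVP and the LUMO of partner B at -0.3 eV at B3LYP-D3(BJ)/def2-SVP. The gap from the HOMO of partner A to the LUMO of partner B at B3LYP-D3(BJ)/def2-SVP, 6.1 eV, and the gap from the HOMO of partner B to the LUMO of partner A at B3LYP-D3(BJ)/def2-SVP, 6.1 eV, are about the same.

What does the step cost? Energies enter here, and unless something else is named, an energy here is a free energy (low modes after Grimme, 1 atm) at PBE0-D3(BJ)/def2-TZVP on geometries from B3LYP-D3(BJ)/def2-SVP in the gas phase, and a barrier is counted from the complex of the two partners. The bending of the partners comes next: the electronic distortion energy of partner A at B3LYP-D3(BJ)/def2-SVP in the gas phase, 9.4 kcal/mol, and that of partner B, 9.7 kcal/mol, are about the same. The 9.4 kcal/mol of electronic energy to distort partner A, the 9.7 kcal/mol of electronic energy to distort partner B and the electronic interaction energy of -11.2 kcal/mol between them add up to the barrier of 7.9 kcal/mol in electronic energy above the separated molecules at B3LYP-D3(BJ)/def2-SVP in the gas phase. The step as a whole comes with a reaction energy in free energy (low modes after Grimme, 1 atm) between the minima at the two ends of the path at PBE0-D3(BJ)/def2-TZVP//B3LYP-D3(BJ)/def2-SVP in the gas phase that comes to -49.2 kcal/mol.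

The last question is the height of the climb. The calculation arrives at a barrier in free energy (low modes after Grimme, 1 atm) above the complex of the two partners at PBE0-D3(BJ)/def2-TZVP//B3LYP-D3(BJ)/def2-SVP in the gas phase that comes to 18.7 kcal/mol. The blind forecast of 22.0 kcal/mol for the barrier in free energy (low modes after Grimme, 1 atm) above the complex of the two partners at PBE0-D3(BJ)/def2-TZVP//B3LYP-D3(BJ)/def2-SVP in the gas phase came out 3.3 kcal/mol too high.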